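`CC(=O)[CH:9]=[N+:8]=[N-:5].C[CH:6]=[S:1]`

An acetyl group sits on C9, the diazo carbon of `CC(=O)[CH:9]=[N+:8]=[N-:5]`, and a methyl group sits on C6, the thiocarbonyl carbon of `C[CH:6]=[S:1]`. The reaction as drawn is `CC(=O)[CH:9]=[N+:8]=[N-:5].C[CH:6]=[S:1]>>CC(=O)[C@H:9]1[N:8]=[N:5][C@H:6](C)[S:1]1`. As drawn, from left to right, this step is a 1,3-dipolar cycloaddition of a diazo compound to a thiocarbonyl group. In the diazo compound, C9 carries one hydrogen besides the acetyl group. The carbonyl carbon of that group is bonded directly to C9, and the carbon-oxygen double bond stands unchanged on both sides of the arrow. The three-atom chain runs C9, N8, N5, with a formal positive charge on the central atom N8 and a formal negative charge on the terminal atom N5. In thioacetaldehyde, the double bond joins C6 to S1; C6 carries one hydrogen besides the methyl group, and S1 carries no substituent. Two bonds form between the molecules: C9-S1 joins the diazo carbon to sulfur, and N5-C6 joins the terminal nitrogen to the thiocarbonyl carbon. The two ends of the chain thus attach across the two atoms of the carbon-sulfur double bond. The drawn double bond C9-N8 drops to a single bond, and the drawn double bond S1-C6 drops to a single bond. Between N8 and N5, a double bond is drawn on both sides of the arrow. New in the product is a five-membered ring with no formal charges, in which sulfur links the two ring carbons and the two nitrogens form the opposite edge. C9 now bears the acetyl group, hydrogen, S1 and N8, while C6 bears the methyl group, hydrogen, S1 and N5, and both are drawn as stereocentres. Gas phase, electronic energies, barriers from the separated molecules; the geometries come from B3LYP-D3(BJ)/def2-SVP. This step's barrier reads 4.8 kcal/mol at B3LYP-D3(BJ)/def2-SVP and 8.8 kcal/mol at ωB97M-V/def2-TZVP, a move by +4.0 kcal/mol. Eight of ten of the 34 steps of its class computed alike show a move between +3.2 kcal/mol and +4.8 kcal/mol, with a median of +4.2 kcal/mol: this step lies inside that span. The barrier at B3LYP-D3(BJ)/def2-SVP with the class's median added came within 1.0 kcal/mol of the barrier at ωB97M-V/def2-TZVP in eight of ten or more of these steps: allow for as much on a next step of the class. For this step too the sum came within the allowance: 9.0 kcal/mol, 0.2 kcal/mol from its barrier at ωB97M-V/def2-TZVP; taken as it is, the barrier at B3LYP-D3(BJ)/def2-SVP misses that at ωB97M-V/def2-TZVP by 4.0 kcal/mol; this step is itself among the 34 steps counted.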